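`C=C(C)N=[C:5]=[O:1].N=[CH2:8]`

You start from the groups on the reacting atoms: C5 stands between a doubly bonded O1 and a doubly bonded nitrogen, and C8 carries H8, another hydrogen and a doubly bonded nitrogen, as this reaction draws them: `C=C(C)N=[C:5]=[O:1].N=[CH2:8]>>[H]/N=[CH:8]\[C:5](=N/C(=C)C)[OH:1]`. In this step, as in every member of its class, a carbon-carbon bond forms, a hydrogen-oxygen bond forms, a carbon-hydrogen bond breaks and a carbon-oxygen double bond becomes a single bond; the members are steps that start from two molecules, all from a public data set and recomputed here. For the class it counts which bonds change and which of them share an atom, nothing else in the molecules; no member has more than 10 non-hydrogen atoms. What are the two molecules? One is an isocyanate, and C5 is the carbon of its isocyanate group; the nitrogen of that group bears an isopropenyl group, a carbon with a methyl group and a terminal methylene. The other is methanimine, with one hydrogen on its nitrogen and two on C8. Which new bond joins the two molecules? C5-C8 forms, carbon to carbon. Where does H8 end up? On O1: C8-H8 breaks and O1-H8 forms. And the oxygen's link to its carbon? C5-O1 drops to a single bond. At the saddle point C5, O1, H8 and C8 form a ring of four atoms. What is new in the product? It is one molecule, in which C5 now bears a hydroxyl group and C8, and C8 bears C5 where H8 stood. The two barriers are taken from the separated molecules; one level serves throughout, B3LYP-D3(BJ)/def2-SVP, for geometries and harmonic frequencies too; free energies are for ideal gases at 1 atm each, 298.15 K; in this class two molecules meet at the saddle point. Three terms lead from the electronic barrier to the free energy of activation: zero-point energy, thermal enthalpy, and minus the temperature times the entropy, each as a change. For this step the calculation gives 70.3 kcal/mol in electronic energy and 81.4 kcal/mol in free energy: its correction is +11.1 kcal/mol. At the saddle point the two partners travel and tumble as one body; the free motion that is lost shows in the entropy term, +13.4 kcal/mol by itself. Among 86 steps of this class the correction runs from +7.4 kcal/mol to +10.7 kcal/mol in four cases of five, with +9.3 kcal/mol as its median; the step told here lies over that range. For a further step of the class: its electronic barrier plus 9.3 kcal/mol, margin 1.9 kcal/mol: enough in at least four of five counted steps. 70.3 kcal/mol plus 9.3 kcal/mol makes 79.6 kcal/mol; computed: 81.4 kcal/mol; the gap, 1.8 kcal/mol, lies inside the margin; the margin is the longer of that range's two sides from the median, so a step beyond the end nearer the median can still lie inside it. B3LYP-D3(BJ)/def2-SVP puts this step's electronic barrier too low: on the same geometries ωB97M-V/def2-TZVP gives 78.2 kcal/mol.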